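Look first at what sits on the reacting carbons in `F[C:8]([CH:9]=[CH2:7])=[CH2:4].O=C[C:5](F)=[CH2:2]>>O=C[C@@:5]1(F)[CH2:4][C:8](F)=[CH:9][CH2:7][CH2:2]1`. The dienophile, `[CH2:2]=[C:5](F)C=O`, carries a fluorine and a formyl group on C5, while C2 at its other end bears only hydrogens. The diene of the fluoro member is `[CH2:7]=[CH:9][C:8](=[CH2:4])F`, with the fluorine on C8; the diene of the ethyl member is `[CH2:7]=[CH:9][C:8](=[CH2:4])CC`, with an ethyl group in that same place. The dienophile is the same in both reactions, and that one group on C8 is the whole difference.

Two bonds form, C7-C2 and C4-C5, and a six-membered ring closes. C8 is one of the diene's two inner carbons and gets no new bond of its own. It is joined directly to C4, which does, so the changed group stands next to a reacting atom. C7, at the other end of the diene, lies beyond C9.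

Three things are open. How does the barrier answer to the swap? Which of the new bonds responds at the transition state, the one at C4 or the one at C7? And does the charge on C4 differ between the two?

For the energies, unless something else is named, barriers are counted from the separated molecules and given in electronic energy, in the gas phase, at ωB97M-V/def2-TZVP//B3LYP-D3(BJ)/def2-SVP. Going from the ethyl member to the fluoro member raises the barrier in electronic energy above the separated molecules at ωB97M-V/def2-TZVP//B3LYP-D3(BJ)/def2-SVP in the gas phase by 1.7 kcal/mol, from 17.3 kcal/mol to 19.0 kcal/mol.

Now the two transition states, taken bond by bond. The bond orders are of Wiberg's kind, in the IAO basis and the charges are IAO charges, at B3LYP-D3(BJ)/def2-SVP. The bond beside the changed group comes up for inspection here, C4-C5. How long is it in each member? C4-C5 at the transition state of the fluoro member, 2.56 Å, is longer than that bond at the transition state of the ethyl member, 2.52 Å. Then come the bond at the other end of the diene and the charges on the remaining reacting carbons. The two members are about the same in the C7-C2 distance, the charge on C7, the charge on C2 and the charge on C5, all at the transition state.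

Within each member, how do the two new bonds compare? C4-C5 at the transition state of the fluoro member, 2.56 Å, is longer than C7-C2, 2.04 Å, and at the transition state of the fluoro member, C4-C5 is less advanced than C7-C2. C7-C2 at the transition state of the ethyl member, 2.07 Å, is shorter than C4-C5, 2.52 Å, and C7-C2 is further along than C4-C5 at the transition state of the ethyl member. And where on the path do these saddle points stand? The transition state is early in both members.

The step ends in the ring products, where C8 and C9 share the double bond and the changed group stays on C8. The calculation gives a reaction energy for the fluoro member of -49.3 kcal/mol in electronic energy between the separate, relaxed molecules of the two sides at ωB97M-V/def2-TZVP//B3LYP-D3(BJ)/def2-SVP in the gas phase. Beside it stands a reaction energy for the ethyl member of -50.3 kcal/mol in electronic energy between the separate, relaxed molecules of the two sides at ωB97M-V/def2-TZVP//B3LYP-D3(BJ)/def2-SVP in the gas phase.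

A second pair of barriers comes from the method used for the geometries: the barrier in electronic energy above the separated molecules at B3LYP-D3(BJ)/def2-SVP in the gas phase for the fluoro member, 11.7 kcal/mol, is higher than that for the ethyl member, 9.8 kcal/mol.

What charge does C4 carry at the saddle point? The charge on C4 at the transition state of the ethyl member, -0.27 e, is more positive than that at the transition state of the fluoro member, -0.32 e. Does the charge on C4 go along with the barrier here?

In this pair the lower barrier in electronic energy above the separated molecules at ωB97M-V/def2-TZVP//B3LYP-D3(BJ)/def2-SVP in the gas phase goes with the less negative charge on C4 at the transition state.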